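In `C=[C:8](N)[C:3]([OH:6])=[C:7](C)C>>[H]/[O+:6]=[C-:3]/[C:7](C)(C)[C:8](=C)N`, C8-C7 forms. In the same step, C3-C8 breaks. The steps of one class all share one pattern of changing bonds between the same elements; in this step a carbon-carbon bond forms, a carbon-carbon bond breaks, a carbon-oxygen single bond becomes a double bond and a carbon-carbon double bond becomes a single bond; the members are steps that start from one molecule, taken from a public data set and computed anew. For the class it counts which bonds change and which of them share an atom, nothing else in the molecule; no member has more than 10 non-hydrogen atoms. The reactant is an acyclic diene in which the two double bonds are linked by the single bond C3-C8. C8 carries an amino group and a methylene end, to which it is doubly bonded. C3 carries the hydroxyl group through O6 and is doubly bonded to C7. C7 bears two methyl groups and no hydrogen. The unit built on C8 changes its point of attachment from C3 to the neighbouring C7, a shift across one bond. C3-O6 rises to a double bond and C3-C7 drops to a single bond. At the saddle point, C3, C7 and C8 form a ring of three atoms, with O6 outside it. New in the product is a C7 bonded to four carbons: its two methyl groups, C3 and C8. C3 now has two neighbours, O6 and C7, and carries a formal negative charge; O6, with its hydrogen, carries a formal positive charge. Both barriers count from the minimum at the reactant end of the path, at B3LYP-D3(BJ)/def2-SVP in the gas phase, with geometries and harmonic frequencies of that level; in this class one molecule passes through the saddle point. A barrier with zero-point energy is the electronic barrier plus the change in the energy that vibrations retain at absolute zero. This step's barrier goes from 73.4 kcal/mol in electronic energy to 71.5 kcal/mol with zero-point energy: by -1.9 kcal/mol. Over 65 counted steps of the class: a median correction of -1.9 kcal/mol, -2.5 kcal/mol to -1.4 kcal/mol for four in five; this step's correction lies inside that range. The rule to carry over: electronic barrier less 1.9 kcal/mol gives the barrier with zero-point energy, within 0.6 kcal/mol for at least four in five counted steps. Here: 73.4 kcal/mol less 1.9 kcal/mol leaves 71.5 kcal/mol, against 71.5 kcal/mol computed: 0.0 kcal/mol apart, inside the margin.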